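In `O=[N+]([O-])/[CH:7]=[CH:2]/[CH:6]=[CH2:3]` the nitro group sits on C7 at one end of a chain of four carbons, and C3 at the other end is a bare methylene end. In `CC(=O)/[CH:4]=[CH:9]/C(F)(F)F` the acetyl group sits on C4 and the trifluoromethyl group on C9. The step as drawn runs `O=[N+]([O-])/[CH:7]=[CH:2]/[CH:6]=[CH2:3].CC(=O)/[CH:4]=[CH:9]/C(F)(F)F>>CC(=O)[C@H:4]1[C@@H:7]([N+](=O)[O-])[CH:2]=[CH:6][CH2:3][C@@H:9]1C(F)(F)F`. As drawn, from left to right, this step is a Diels-Alder reaction. C3-C9 forms and C7-C4 forms, which closes a ring of six atoms. C6-C2 rises to a double bond, C3-C6 drops to a single bond, C2-C7 drops to a single bond, and C9-C4 drops to a single bond.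

From the structures one would expect both partners to be electron-poor, the diene through its nitro group and the dienophile through its acetyl and trifluoromethyl groups. The forecaster reasoned that two such partners would match poorly, and it judged that strong activation should offset the mismatch. Trading two pi bonds for two sigma bonds should make the step strongly favourable in energy. The forecaster expected the lost conjugation and the three adjacent substituents to reduce that gain somewhat.

To place the step on an energy scale: what follows is electronic energy at ωB97M-V/def2-TZVP on geometries from B3LYP-D3(BJ)/def2-SVP in the gas phase, with each barrier counted from the separated molecules, wherever nothing else is named. The saddle point stands at a barrier of 13.1 kcal/mol above the separated molecules, in electronic energy at ωB97M-V/def2-TZVP//B3LYP-D3(BJ)/def2-SVP in the gas phase. On the height of this climb, the blind forecast of 23.5 kcal/mol for the barrier in electronic energy above the separated molecules at ωB97M-V/def2-TZVP//B3LYP-D3(BJ)/def2-SVP in the gas phase was 10.4 kcal/mol too high. Next in line comes a barrier of 15.1 kcal/mol above the separated molecules, in electronic energy with zero-point energy at ωB97M-V/def2-TZVP//B3LYP-D3(BJ)/def2-SVP in the gas phase. The enthalpy of activation is the enthalpy of the saddle point minus that of the starting point, where enthalpy means electronic energy with the zero-point term, the thermal terms and the pressure-volume term. For this step the calculation has a barrier of 14.1 kcal/mol above the separated molecules, in enthalpy at ωB97M-V/def2-TZVP//B3LYP-D3(BJ)/def2-SVP in the gas phase. Free energy brings a barrier of 29.6 kcal/mol above the separated molecules, in free energy (harmonic, 1 atm) at ωB97M-V/def2-TZVP//B3LYP-D3(BJ)/def2-SVP in the gas phase. The treatment of the low modes gives a barrier of 30.2 kcal/mol above the separated molecules, in free energy (low modes after Grimme, 1 atm) at ωB97M-V/def2-TZVP//B3LYP-D3(BJ)/def2-SVP in the gas phase. A change of standard state gives a barrier of 27.7 kcal/mol above the separated molecules, in free energy (harmonic, 1 M) at ωB97M-V/def2-TZVP//B3LYP-D3(BJ)/def2-SVP in the gas phase. With both changes the value is a barrier of 28.3 kcal/mol above the separated molecules, in free energy (low modes after Grimme, 1 M) at ωB97M-V/def2-TZVP//B3LYP-D3(BJ)/def2-SVP in the gas phase.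

The count can also start from the pair of molecules already in contact. That zero gives a barrier of 18.8 kcal/mol above the complex of the two partners, in electronic energy at ωB97M-V/def2-TZVP//B3LYP-D3(BJ)/def2-SVP in the gas phase. The corresponding free-energy value is a barrier of 22.7 kcal/mol above the complex of the two partners, in free energy (harmonic, 1 atm) at ωB97M-V/def2-TZVP//B3LYP-D3(BJ)/def2-SVP in the gas phase. Counted from the complex of the two partners the barrier in electronic energy at B3LYP-D3(BJ)/def2-SVP in the gas phase is 8.6 kcal/mol higher than counted from the separated molecules. One caution: in a basis of this size each partner borrows the other's basis functions once the two are close, which lowers the complex and the transition state by a few kcal/mol against the separated molecules (basis-set superposition).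

The step leads on to the ring. The path has a reaction energy of -38.3 kcal/mol between the minima at the two ends of the path, in electronic energy at B3LYP-D3(BJ)/def2-SVP in the gas phase. The calculation also has a reaction energy of -41.6 kcal/mol between the minima at the two ends of the path, in electronic energy at ωB97M-V/def2-TZVP//B3LYP-D3(BJ)/def2-SVP in the gas phase. The step shows a reaction energy of -47.6 kcal/mol between the separate, relaxed molecules of the two sides, in electronic energy at ωB97M-V/def2-TZVP//B3LYP-D3(BJ)/def2-SVP in the gas phase. The blind forecast of -32.0 kcal/mol for the reaction energy in electronic energy between the separate, relaxed molecules of the two sides at ωB97M-V/def2-TZVP//B3LYP-D3(BJ)/def2-SVP in the gas phase was 15.6 kcal/mol too high.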